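Which bonds have to be made and broken in this step, `C/[N+:4]([O-:9])=[CH:6]/C#N.C[C:2](C)=[N:3]C(F)(F)F>>C[N:4]1[O:9][C:2](C)(C)[N:3](C(F)(F)F)[C@H:6]1C#N`, and how high is its barrier?

As drawn, from left to right, this step is a 1,3-dipolar cycloaddition of a nitrone to an imine.

Two bonds have to be made: C6-N3 and O9-C2. As for breaking, no atom loses a partner as drawn: C6-N4 drops to a single bond, and N3-C2 drops to a single bond. Now take the two molecules in turn. In the nitrone `C/[N+:4]([O-:9])=[CH:6]/C#N`, N4 carries a methyl group and a formal positive charge, O9 is bonded to N4 by a single bond and carries a formal negative charge, and C6, double-bonded to N4, carries one hydrogen and a cyano group. N4 is the middle atom of the dipole, with O9 and C6 as its ends. The imine `C[C:2](C)=[N:3]C(F)(F)F` offers the double bond between C2 and N3; C2 carries two methyl groups, and N3 carries a trifluoromethyl group. The product `C[N:4]1[O:9][C:2](C)(C)[N:3](C(F)(F)F)[C@H:6]1C#N` has a new five-membered ring, closed by C6-N3 and O9-C2, and the formal charges on N4 and O9 are gone. C2 now bears O9 and N3 beside its two methyl groups, and C6 is a stereocentre bearing N3, N4, its hydrogen and the cyano group.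

In this class two molecules meet at the saddle point; its barriers here are measured from the separated molecules, at B3LYP-D3(BJ)/def2-SVP, on that level's own geometries and harmonic frequencies, each gas ideal at 1 atm, 298.15 K. From electronic to Gibbs free energy a barrier adds three changes: zero-point energy, thermal enthalpy, and entropy times minus the temperature. This step's barrier: 7.2 kcal/mol in electronic energy, 23.3 kcal/mol in free energy; the correction is +16.1 kcal/mol. The entropy term alone comes to +15.4 kcal/mol: at the saddle point two molecules move as one unit, and free motion has turned into vibration. Four in five corrections among 65 counted steps of this class fall between +14.4 kcal/mol and +15.8 kcal/mol; the median is +15.0 kcal/mol; the step told here lies over that range. An estimate for a further step of the class: its electronic barrier and 15.0 kcal/mol on top, give or take 0.8 kcal/mol; at least four counted steps in five bear that out. The rule's answer for this step is 22.2 kcal/mol, the calculated barrier 23.3 kcal/mol; they part by 1.1 kcal/mol: outside the margin.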